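How far along its path does the saddle point of this step lie, and does the step go with its class?

Start with the groups on the reacting atoms, and read them straight off the drawing: `O=[S@:5]1[CH2:8][CH:4]=[CH:3][C@@H:7](c2cccc(Cl)c2)[O:6]1>>O=[S:5]=[O:6].Clc1cccc(/[CH:7]=[CH:3]\[CH:4]=[CH2:8])c1`. On the left stands a single molecule, `O=[S@:5]1[CH2:8][CH:4]=[CH:3][C@@H:7](c2cccc(Cl)c2)[O:6]1`, a six-membered ring running S5, C8, C4, C3, C7, O6 and back to S5. C7 carries a phenyl ring with a chlorine in the meta position, and besides that one hydrogen, the ring oxygen O6 and the ring carbon C3. C8 is a methylene group, with two hydrogens, a bond to C4 and a bond to S5. The sulfur S5 carries one oxygen outside the ring, doubly bonded to it, on top of its single bonds to O6 and C8. C3 and C4 bear one hydrogen each and are joined by the ring's double bond, and C3 stands next to C7, the carbon with the aryl group. Both C7 and S5 are drawn as stereocentres.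

As drawn, from left to right, this step is a retro-hetero-Diels-Alder loss of sulfur dioxide from a sultine to a diene.

Now go round the ring and ask what each bond has to do. Two bonds break: C8-S5 and C7-O6. The sulfur keeps both its oxygens, and O6-S5 rises to a double bond, which gives `O=[S:5]=[O:6]`, sulfur dioxide. The four carbons stay joined as one chain, C7, C3, C4, C8. In that chain C8-C4 rises to a double bond, C3-C7 rises to a double bond, and C4-C3 drops to a single bond. That chain is the diene `[CH2:8]=[CH:4]/[CH:3]=[CH:7]\c1cccc(Cl)c1`. The aryl group stays on C7, which now stands at one end of the diene, and C8 is the methylene group at the other end. As drawn, the aryl group and C4 lie cis across C3-C7. Neither C7 nor S5 is a stereocentre on the right. One molecule has become two, and every atom of the left side appears on the right side. At the saddle point the reacting atoms form a ring of six atoms, exo in shape. A path was followed from that saddle point down to both ends, the reactant on one side and the two products on the other.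

At B3LYP-D3(BJ)/def2-SVP in the gas phase: electronic energies, counted from the minimum at the reactant end of the path; a bond's progress is the share made of its change in Wiberg bond order between the path's two ends. 18.1 kcal/mol up to the saddle point, +5.7 kcal/mol from end to end of the path. The saddle point in numbers: C8-S5 2.26 Å (bond order 0.44) and C7-O6 1.99 Å (bond order 0.37). On the mean the two breaking bonds have come 55% of their way at the saddle point; the 134 steps of its class computed alike show a median of 55%, eight of ten between 52% and 57%: this step lies inside that span. Of these steps the half with a reaction energy of +6.8 kcal/mol or under has its saddle points at a median of 54%, the other half at 56%: in this class the bonds have come less far at the saddle points of the less uphill steps; this step is of the less uphill half. Taken class by class, 159 classes computed alike: the classes' saddle points lie at a median of 26% in the third with the most downhill median reaction energies (-108.0 kcal/mol to -34.6 kcal/mol), 39% in the middle third, 51% in the third at the uphill end (-9.5 kcal/mol to +38.3 kcal/mol); this step's class, at +6.8 kcal/mol, belongs to the last third; for related steps textbooks know this direction, the more downhill the earlier the saddle point, as the Hammond postulate. Within 3 points of the median of this step's class: there lie eight of ten or more of its steps, and so much a next step of the class has to allow for; less far the less uphill that next step is.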